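The problem: take the rearrangement `C[N:8](O)[C:5](O)(O)[CH:2](N)[OH:1]>>C[N:8](O)[CH:2](N)[C:5](O)(O)[OH:1]`. How high is the barrier, and how long are the four changing bonds at the saddle point? The convention for the answer is this: unless something else is named, an energy here is an electronic energy at B3LYP-D3/TZVP in the gas phase, and a barrier is counted from the reactant as the data set optimised it on its own. The saddle point and the energies, at B3LYP-D3/TZVP, come from the RGD1 data set, which assigned the saddle point to this reaction with a trained classifier and reports no path followed from it at a DFT level; ours, on the data set's geometries, are the bond orders and charges, at B3LYP-D3(BJ)/def2-SVP.

I read the reactant. C5 bears two hydroxyl groups and the nitrogen N8. N8 itself bears a methyl group and a hydroxyl group. The neighbour carbon C2 bears an amino group, one hydrogen and the hydroxyl oxygen O1. C2 and C5 are bonded to each other.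

Now the product. N8 is bonded to C2. O1 is bonded to C5, which now bears three hydroxyl groups. The bond between the two carbons is the same in both drawings. So two substituents on neighbouring carbons have changed places.

I list the bonds. C2-N8 forms. C5-O1 forms. C2-O1 breaks. C5-N8 breaks. That makes four changing bonds. The reacting atoms are C2, O1, C5 and N8, and they form a ring of four atoms at the transition state. I commit to that: one step, one saddle point, a double exchange over the carbon-carbon bond.

What does the geometry look like there? Where do oxygen and nitrogen stand between the two carbons? The calculation gives C2-N8 at 2.48 Å and C5-O1 at 1.91 Å and C2-O1 at 1.93 Å and C5-N8 at 2.52 Å at the transition state. For the oxygen, C5-O1 at the transition state, 1.91 Å, and C2-O1, 1.93 Å, are about the same.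

Distances are one measure. Bond orders are another, and I need a definition: charges are IAO charges and bond orders are Wiberg bond orders in the IAO basis, at B3LYP-D3(BJ)/def2-SVP on the data set's geometries. How much bonding does the nitrogen keep to either carbon? The calculation gives a C5-N8 bond order of 0.13 at the transition state and a C2-N8 bond order of 0.13. And the oxygen? It has a C2-O1 bond order of 0.38 and a C5-O1 bond order of 0.35.

How far has each bond come? On the nitrogen pair: C5-N8 stands at 88% of its change in bond order, and C2-N8 stands at 12% of its change in bond order. On the oxygen pair: C2-O1 stands at 62% of its change in bond order, and C5-O1 stands at 34% of its change in bond order. Over all of them, the four forming and breaking bonds have made 49% of their change in bond order on average, and the transition state is central.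

Where does the charge sit at this point? The calculation puts N8 with a charge of -0.41 e at the transition state and O1 with a charge of -0.63 e. The carbons come out as C5 with a charge of 0.56 e and C2 with a charge of 0.15 e.

Now the main question. What does this saddle point cost? The calculation gives a barrier of 79.6 kcal/mol in electronic energy at B3LYP-D3/TZVP in the gas phase (above the reactant as the data set optimised it on its own).

How do the two sides compare in energy? The calculation gives a -2.5 kcal/mol reaction energy in electronic energy at B3LYP-D3/TZVP in the gas phase (between the molecules of the two sides, each as the data set optimised it on its own). For the back reaction it gives a reverse barrier of 82.1 kcal/mol in electronic energy at B3LYP-D3/TZVP in the gas phase (above the product as the data set optimised it on its own).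

In short: a barrier of 79.6 kcal/mol in electronic energy at B3LYP-D3/TZVP in the gas phase (above the reactant as the data set optimised it on its own); C2-N8 at 2.48 Å and C5-O1 at 1.91 Å and C2-O1 at 1.93 Å and C5-N8 at 2.52 Å at the transition state.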